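At the reactant end of the path, the reactant `CC[C@@H]1[C@@H](C)[C@H:6]2[CH:2]=[N:8][C@:5]1(C)[N:4]=[N:9]2` is whole: C5 and C6 are its two bridgehead atoms, and no bond has started to change. The step as drawn is `CC[C@@H]1[C@@H](C)[C@H:6]2[CH:2]=[N:8][C@:5]1(C)[N:4]=[N:9]2>>CC[C@@H]1[C@@H](C)[CH:6]=[CH:2][N:8]=[C:5]1C.[N:9]#[N:4]`. As drawn, from left to right, this step is a retro-Diels-Alder loss of dinitrogen from the bicyclic adduct of an azine and an alkene.

Three bridges of two atoms each join C5 to C6. The first is the nitrogen pair: N4 sits on C5, N9 sits on C6, and N4-N9 is drawn as a double bond. The second bridge holds the carbon-nitrogen double bond C2-N8, with N8 on C5 and C2 on C6. The third consists of two saturated ring carbons bonded to each other: the one on C5 bears an ethyl group, and the one on C6 bears a methyl group. Each of these two carbons also carries one hydrogen.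

The reacting atoms differ in what they bear. C5 carries a methyl group and no hydrogen, while C6 and C2 each carry one hydrogen. N4, N9 and N8 carry no substituent at all. No atom in the drawing has a formal charge.

Two bonds break in this step: C5-N4 and N9-C6. These are the two links between the nitrogen bridge and the bridgeheads. With both gone, N4 and N9 leave as `[N:9]#[N:4]`, and N4-N9 is the triple bond of that molecule. No pair of atoms that is unbonded in the reactant becomes bonded in the products.

The remaining atoms make up `CC[C@H]1[C:5](C)=[N:8][CH:2]=[CH:6][C@@H]1C`. This organic product is a six-membered ring holding one nitrogen atom. Read around it, the ring runs from N8 to C5, through the ethyl-bearing carbon and the methyl-bearing carbon to C6, then to C2 and back to N8. Within it, C5-N8 rises to a double bond, C6-C2 rises to a double bond, and C2-N8 drops to a single bond. The two new double bonds are therefore joined through N8 and C2. C5 keeps its methyl group and C6 keeps its hydrogen, but neither is a stereocentre in the product. The ethyl-bearing and methyl-bearing carbons remain saturated stereocentres, now next to C5 and C6 in the ring.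

Energies are electronic, at B3LYP-D3(BJ)/def2-SVP in the gas phase, counted from the minimum at the reactant end of the path; how far a bond has come means the share made of its change in Wiberg bond order between the path's two ends. This step's barrier is 7.6 kcal/mol and its reaction energy -30.3 kcal/mol. The saddle point in numbers: C5-N4 1.83 Å (bond order 0.55) and N9-C6 1.83 Å (bond order 0.57). There the two breaking bonds have come 39% of their way on the mean; in its class, 376 steps computed alike, the median is 39% and eight of ten lie between 36% and 42%: this step lies inside that span. Up to a reaction energy of -35.3 kcal/mol, their median, these steps make up the more downhill half, with saddle points at a median of 38%; the other half at 39%: within a point of each other: in this class the two halves do not part; this step is of the less downhill half. Three classes, computed alike and ordered by their median reaction energies, each with that median and, behind it, the median of how far the bonds have come at its saddle points: this step's own class, 376 steps: -35.3 kcal/mol, 39%; 53 steps of the kind a [2+2] cycloaddition of a ketene with an alkene to a cyclobutanone: -28.4 kcal/mol, 41%; 78 steps of the kind a [2,3]-sigmatropic rearrangement of a propargylic sulfenate to an allenyl sulfoxide: +4.1 kcal/mol, 50%. Within 3 points of the median of this step's class: there lie eight of ten or more of its steps, and so much a next step of the class has to allow for. At the more reliable ωB97M-V/def2-TZVP the median reaction energy for the [2,3]-sigmatropic rearrangement of a propargylic sulfenate to an allenyl sulfoxide would be about -4 kcal/mol in place of +4.1 kcal/mol, so over half of the steps counted for it are downhill, not uphill.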